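How high is the barrier when the ring of this amide moves? The answer begins with the structure itself: `CC1=C(/C=[CH:3]/[C:4](=O)[N:1]2[CH2:8][CH2:6][CH:5]([C:2]#N)[CH2:7][CH2:9]2)C(C)(C)CCC1`. The moving part is the ring N1-C8-C6-C5-C7-C9, closed by the bond from C9 back to N1. The step is a piperidine ring leaving its chair. The ring atoms C8 and C9 flank the nitrogen, N1, while C6 and C7 flank C5, and all four are methylene groups. At N1 the ring carries the carbonyl carbon C4, which joins the ring to the rest of the molecule. From C4 the chain runs through C3 and along an alkene to a cyclohexene ring. The chain lands on an alkene carbon of that ring, with a methyl group on the neighbouring alkene carbon and a pair of methyl groups on the adjacent saturated carbon. Across the ring from N1, C5 bears the nitrile group through C2, and this is the only substituent on a ring carbon. A neural network potential, OrbMol v2, supplied both geometries and energies. The drawing leaves several matters open. Which way does C2 stand on C5? What shape does the ring reach? How does the geometry at N1 change along the path, and how far does the acyl group tilt about C4-N1?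

The substituent comes first. In the chair, C2 on C5 is axial. Whether this chair is the lower of the two was not computed. The ring itself comes next. From the chair the ring goes over to a twist-boat. The total pucker of the ring reads 0.60 Å at the transition state, against 0.56 Å in the chair and 0.77 Å in the twist-boat. Attention then turns to the nitrogen and its acyl group. In the chair the angle sum at N1 is about 360°, at the transition state 360°, in the twist-boat about 355°. The tilt about C4-N1, counted from flat, is about 0° at the transition state.

The energies complete the walk. The zero is the starting minimum, the scale gas-phase electronic energy. The step takes a climb of 7.3 kcal/mol to the saddle point. Only one starting conformer was followed. The twist-boat faces a barrier of 4.1 kcal/mol for the way back. Counted from the start, the final form is 3.2 kcal/mol higher. These energies belong to the path just walked. The potential learned to reproduce ωB97M-V/def2-TZVPD energies and forces. The account covers the chair, the transition state and the twist-boat in turn, along that single path. The opposite chair lies beyond this step and was left out.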